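The 3-furyl member: `O=[S@:6](c1ccccc1)[O:4][CH2:3][C:5](c1ccoc1)=[CH2:2]>>O=[S:6](c1ccccc1)([CH2:2][C:5](c1ccoc1)=[CH2:3])=[O:4]`

The ethoxy member: `CCO[C:5](=[CH2:2])[CH2:3][O:4][S@:6](=O)c1ccccc1>>CCO[C:5]([CH2:2][S:6](=O)(c1ccccc1)=[O:4])=[CH2:3]`

Read from left to right, both reactions drawn here are of one class: each is a [2,3] rearrangement of an allyl sulfinate to an allyl sulfone.

Same in both: a phenyl group on sulfur S6, which also carries a terminal oxygen and is joined through O4 to the methylene C3. C3 is bonded to C5, and C5 is double-bonded to the terminal methylene C2. S6 is drawn as a stereocentre in each reactant. The reacting atoms run as a chain S6, O4, C3, C5, C2, and at the transition state they form a ring of five atoms. In both reactions C2-S6 forms and C3-O4 breaks, in the same step. C5-C3 rises to a double bond, C2-C5 drops to a single bond, and O4-S6 rises to a double bond.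

The one thing changed is the group on C5. In the 3-furyl member it is a five-membered furan ring, attached through a ring carbon that is not bonded to the ring oxygen. In the ethoxy member it is an ethyl group on an oxygen, and that oxygen is bonded to C5. C5 itself neither forms nor breaks a bond as drawn. It stands between C2 and C3, the carbons where those two bonds change, and the group sits next to both of them.

Each product is a sulfone: S6 carries the phenyl group, the terminal oxygen, O4 and C2. C2 links to C5, which holds the group and ends in the methylene C3.

Each structure is the one optimised at B3LYP-D3(BJ)/def2-SVP, whatever the level of its energy; at 1.0 kcal/mol or less a gap counts as too close to call; the barriers are given in electronic energy, in the gas phase; both members' barriers are counted from the reactant at its lowest located minimum.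

The barriers at M06-2X/def2-TZVP are 41.3 kcal/mol for the 3-furyl member and 45.1 kcal/mol for the ethoxy member: the two lie 3.8 kcal/mol apart, and the 3-furyl member has the lower barrier.

At ωB97M-V/def2-TZVP one finds a barrier of 39.8 kcal/mol for the 3-furyl member and of 43.5 kcal/mol for the ethoxy member; the gap is 3.7 kcal/mol, and the lower barrier is the 3-furyl member's.

The 3-furyl member's barrier moves by -1.5 kcal/mol from M06-2X/def2-TZVP to ωB97M-V/def2-TZVP, the ethoxy member's by -1.6 kcal/mol: the gap (the ethoxy member's barrier less the 3-furyl member's) goes from +3.8 kcal/mol to +3.7 kcal/mol and so moves by 0.1 kcal/mol.

For the 69 pairs counted in this class, which 54 reactions make up, by size, the median move is 1.3 kcal/mol for a barrier and 0.2 kcal/mol for a gap, and eight gaps of ten move by 0.5 kcal/mol or less; the order that is called at M06-2X/def2-TZVP, in 46 pairs, stands at ωB97M-V/def2-TZVP in 40, is turned round in none and is too close to call in 6; the class's count takes in this pair too.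

As for a further pair of this class, what the gap is at M06-2X/def2-TZVP serves as the estimate at ωB97M-V/def2-TZVP, and eight of ten stay within 0.5 kcal/mol of that; the barriers themselves move at least twice as far: 1.3 kcal/mol in the median against 0.2 kcal/mol; these numbers are on the change of level alone, not on how true either level is.

Worked on this pair: a move of 0.1 kcal/mol, within the allowance of 0.5 kcal/mol; the order of the two holds, with the 3-furyl member the lower at M06-2X/def2-TZVP as at ωB97M-V/def2-TZVP.

How often such an estimate holds was counted on some computed cases of the class; for further cases it may hold less often.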